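`C=[CH:2]C.[H]/N=[C:1](\C)[O:4]C`

The bonds to settle are C1-C2, O4-H2, C2-H2 and C1-O4, in the reaction as drawn: `C=[CH:2]C.[H]/N=[C:1](\C)[O:4]C>>C[OH:4].[H]/N=[C:1](\C)[C:2](=C)C`. This step is classed by the bonds that change in it: a carbon-carbon bond forms, a hydrogen-oxygen bond forms, a carbon-hydrogen bond breaks and a carbon-oxygen bond breaks; the other members are steps that start from two molecules, taken from a public data set and computed anew, that share this pattern. For the class it counts which bonds change and which of them share an atom, nothing else in the molecules; no member has more than 10 non-hydrogen atoms.

What are the two molecules? One is propene, a chain of three carbons with a double bond between a methylene end and C2. C2 carries a methyl group and H2. The other is methyl acetimidate. Its C1 bears a methyl group, a double bond to a nitrogen that carries one hydrogen, and O4, which carries a methyl group of its own.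

What changes at these atoms? C1-C2 forms, joining a carbon of one molecule to a carbon of the other. C2-H2 breaks, and O4-H2 forms. C1-O4 breaks, which parts O4 and its methyl group from C1. At the saddle point the reacting atoms C1, C2, H2 and O4 form a ring of four atoms.

What do the products bear? O4 bears the former H2 and a methyl group, in methanol. C1 bears C2 in place of O4, and C2 bears C1 in place of H2, in an imine.

One level throughout, B3LYP-D3(BJ)/def2-SVP, gas phase, geometries and harmonic frequencies included; in this class two molecules meet at the saddle point; each barrier is taken from the separated molecules. At absolute zero the vibrations still hold energy, the zero-point energy; its change up to the saddle point corrects the electronic barrier. This step's barrier goes from 78.3 kcal/mol in electronic energy to 74.8 kcal/mol with zero-point energy: by -3.5 kcal/mol. 71 steps counted for the class: a median correction of -3.0 kcal/mol, four in five between -4.0 kcal/mol and -2.1 kcal/mol; this step's correction lies inside that range. The rule to carry over: electronic barrier less 3.0 kcal/mol gives the barrier with zero-point energy, within 1.0 kcal/mol for at least four in five counted steps. Applied here the rule yields 75.3 kcal/mol, the calculation 74.8 kcal/mol; that leaves 0.5 kcal/mol, which is inside the margin. This step's electronic barrier is better taken from ωB97M-V/def2-TZVP, which on the same geometries gives 85.9 kcal/mol.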